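Take the reactant end of the path, where the molecule is still the one drawn on the left and every bond keeps its drawn order: `O=[C:8]1[CH2:7]/[C:5](=C\c2ccccn2)[O:9]1>>O=[C:8]=[O:9].C(c1ccccn1)=[C:5]=[CH2:7]`. The step drawn here, read from left to right, is a loss of carbon dioxide from a 4-alkylidene beta-lactone to an allene.

The reactant, `O=[C:8]1[CH2:7]/[C:5](=C\c2ccccn2)[O:9]1`, holds one four-membered ring, built from the carbonyl carbon C8, the methylene carbon C7, the alkylidene carbon C5 and the ring oxygen O9. Going round the ring, C8 is bonded to C7, C7 to C5, C5 to O9, and O9 back to C8. C8 carries one further oxygen outside the ring as its carbonyl oxygen, so C8 and O9 belong to the ester linkage of the lactone. C7 bears two hydrogens and no other group. C5 bears no hydrogen: besides its two ring bonds it has a double bond to a carbon outside the ring. That outer carbon carries one hydrogen and a pyridine ring, attached through the ring carbon next to the pyridine nitrogen. Counted from C5, the pyridine ring stands two bonds away, and its nitrogen is bonded to none of the ring atoms of the lactone.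

All four sides of the four-membered ring take part in the step. Two opposite sides go: C7-C8 breaks, and O9-C5 breaks. The two sides between them stay, each with a new order. C7-C5 rises to a double bond, and C8-O9 rises to a double bond. Between atoms that were unbonded in the reactant, no new bond appears, and one molecule on the left gives two on the right.

One product, `O=[C:8]=[O:9]`, is carbon dioxide, made of C8, O9 and the former carbonyl oxygen, with C8 now doubly bonded to both oxygens. The other product, `C(c1ccccn1)=[C:5]=[CH2:7]`, keeps the remaining three carbons of the chain in a row. C5 is the central carbon of this allene, doubly bonded on one side to C7, now a methylene end, and on the other to the carbon that bears the pyridine ring. The double bond that stood outside the ring in the reactant is drawn as a double bond in the allene too.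

Energies are electronic, at B3LYP-D3(BJ)/def2-SVP in the gas phase, counted from the minimum at the reactant end of the path; how far a bond has come means the share made of its change in Wiberg bond order between the path's two ends. The barrier comes to 51.8 kcal/mol, the reaction energy to +0.9 kcal/mol. The saddle point in numbers: C7-C8 1.80 Å (bond order 0.54) and O9-C5 2.14 Å (bond order 0.21). There the two breaking bonds have come 61% of their way on the mean; in its class, 39 steps computed alike, the median is 61% and eight of ten lie between 60% and 63%: this step lies at that median. Halved at the median of their reaction energies, -3.5 kcal/mol, these steps show a median of 62% at the saddle points of the more downhill half and of 61% in the other half: within a point of each other: in this class the two halves do not part; this step is of the less downhill half. The 159 classes computed alike, cut in three by their median reaction energies: in the most downhill third (-108.0 kcal/mol to -34.6 kcal/mol) the classes' saddle points lie at a median of 26%, in the middle third at 39%, in the third at the uphill end (-9.5 kcal/mol to +38.3 kcal/mol) at 51%; this step's class, at -3.5 kcal/mol, is of the last third; for related steps textbooks know this direction, the more downhill the earlier the saddle point, as the Hammond postulate. Of every 100 steps of this step's class 0 have the bond in C7-C8's place further along at the saddle point, 97 the one in O9-C5's place, and in 3 the two are level or no call can be made; in this step O9-C5 is the further along. On a next step of this step's class allow for 2 points to either side of the class's median: eight of ten or more of its steps lie within that.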